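Notes on the ring that loses nitrogen. Groups as drawn: in `C[C@@H:1]1[CH:7]=[C:2](c2ccc(F)cc2)[CH2:3][N:8]=[N:4]1`, C1 carries a methyl group and one hydrogen, is a stereocentre, and is bonded to N4 and C7. C3 is a methylene carbon bonded to N8 and C2. C2 carries the para-fluorophenyl group, and C7 carries one hydrogen. The ring has six atoms, C1, C7, C2, C3, N8 and N4, with the two nitrogens side by side. Two double bonds are drawn in it, one between C7 and C2 and one between N8 and N4. C1 is attached to C7 and C3 is attached to C2, so each carbon that holds a nitrogen stands next to the ring alkene. Nothing changes in the aryl ring or at the methyl group.

Now the whole step: `C[C@@H:1]1[CH:7]=[C:2](c2ccc(F)cc2)[CH2:3][N:8]=[N:4]1>>C/[CH:1]=[CH:7]\[C:2](c1ccc(F)cc1)=[CH2:3].[N:8]#[N:4]`.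

Reading left to right, C1-N4 breaks and C3-N8 breaks. Those are the two bonds that go, and no bond forms between atoms that were apart. The nitrogens leave as `[N:8]#[N:4]`, and N8-N4 becomes a triple bond. What stays behind is the open chain `[CH2:3]=[C:2](/[CH:7]=[CH:1]\C)c1ccc(F)cc1`. Along that chain, C1-C7 rises to a double bond, C7-C2 drops to a single bond and C2-C3 rises to a double bond. One ring alkene has become a diene, with the methyl group on C1, the aryl group on the inner carbon C2 and a methylene end at C3. C1 is a stereocentre no more, and the new double bond at C1 is drawn cis, with the methyl group and C2 on the same side.

How high is the barrier to all this?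

Each number in a solvent rests on single points at the gas-phase geometries, in electronic energy at B3LYP-D3(BJ)/def2-SVP, and is set against the gas phase; the barrier is counted from the minimum at the reactant end of the path; up to 0.5 kcal/mol counts as about the same. For this step the calculation finds a barrier of 13.3 kcal/mol in the gas phase. In acetonitrile the conductor-like model raises the barrier by 2.4 kcal/mol and SMD raises it by 3.1 kcal/mol. In toluene the conductor-like model raises the barrier by 1.3 kcal/mol and SMD raises it by 1.7 kcal/mol. Of the two solvents in the conductor-like model, acetonitrile gives the higher barrier, by 1.1 kcal/mol. The charges are IAO charges. The labelled atoms are the ring carbons C1, C7, C2 and C3 and the ring nitrogens N4 and N8: C1-N4 and C3-N8 break, C1-C7 and C2-C3 rise to double bonds, C7-C2 drops to a single bond, and N8-N4 becomes a triple bond. At the transition state the labelled atoms bear about as much charge, signs aside, as at the reactant end of the path. Of every 100 steps computed alike whose labelled atoms bear about as much charge, signs aside, at the transition state, acetonitrile in the conductor-like model lowers the barrier in 51, leaves it about the same in 33 and raises it in 16: this step is one of the 16 with the higher barrier; in SMD acetonitrile raises this step's barrier.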